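`c1cc(-[c:8]2[cH:3][cH:13][c:9]([O:5][CH2:1][CH:7]=[CH2:2])[cH:10][cH:6]2)ccn1`

In the starting ether, O5 stands on C9 of a benzene ring and carries an allyl group through its methylene carbon C1, and the chain runs on through C7 to the terminal carbon C2. Next to C9 lies the ring carbon C13, which bears a hydrogen. A pyridine ring stands on C8, the ring carbon across from C9, and C3 links C8 to C13. The reaction as drawn is `c1cc(-[c:8]2[cH:3][cH:13][c:9]([O:5][CH2:1][CH:7]=[CH2:2])[cH:10][cH:6]2)ccn1>>c1cc([C:8]2=[CH:3][C@H:13]([CH2:2][CH:7]=[CH2:1])[C:9](=[O:5])[CH:10]=[CH:6]2)ccn1`.

As drawn, from left to right, this step is a Claisen-type [3,3]-sigmatropic rearrangement of an allyl vinyl or allyl aryl ether, sulfide or amine.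

Reading the two sides, C13-C2 forms and O5-C1 breaks. The allyl group ends up on C13, attached through C2, and C1 becomes its new terminal carbon. C9-O5 rises to a double bond, C1-C7 rises to a double bond, and C7-C2 drops to a single bond. In the six-membered carbon ring, C13-C9 and C13-C3 drop to single bonds, while C3-C8 and C6-C10 rise to double bonds. The pyridine ring stays on C8. At the saddle point, six of the labelled atoms form a ring in the chair shape.

How high is the barrier to this reorganisation, and how far does that number differ from one level to another? The saddle point and the minima on both sides were optimised at B3LYP-D3(BJ)/def2-SVP, and every other level is a single point on those geometries. The level is B3LYP-D3(BJ)/def2-SVP in the gas phase, the energies are given in electronic energy and a barrier is counted from the reactant at its lowest located minimum, unless something else is named.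

Take a change of basis set alone. In electronic energy in the gas phase, the change from B3LYP-D3(BJ)/def2-SVP to B3LYP-D3(BJ)/6-31G(d)//B3LYP-D3(BJ)/def2-SVP lowers the barrier, counted from the reactant at its lowest located minimum, by 2.0 kcal/mol. A second functional comes in next, with one basis set. In electronic energy in the gas phase, the change from B3LYP-D3(BJ)/def2-SVP to M06-2X/6-311+G(d,p)//B3LYP-D3(BJ)/def2-SVP raises the barrier, counted from the reactant at its lowest located minimum, by 5.7 kcal/mol. Then, with that same functional, comes another basis set. In electronic energy in the gas phase, the change from B3LYP-D3(BJ)/def2-SVP to M06-2X/def2-TZVP//B3LYP-D3(BJ)/def2-SVP raises the barrier, counted from the reactant at its lowest located minimum, by 7.2 kcal/mol. A third functional remains. In electronic energy in the gas phase, the change from B3LYP-D3(BJ)/def2-SVP to PBE0-D3(BJ)/def2-TZVP//B3LYP-D3(BJ)/def2-SVP raises the barrier, counted from the reactant at its lowest located minimum, by 1.4 kcal/mol.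

With the shifts in place, the barriers themselves can be set out level by level. With the saddle point and the minima on both sides kept as optimised at B3LYP-D3(BJ)/def2-SVP, the barrier in electronic energy above the reactant at its lowest located minimum in the gas phase comes to 35.1 kcal/mol at B3LYP-D3(BJ)/def2-SVP, 33.1 kcal/mol at B3LYP-D3(BJ)/6-31G(d), 40.8 kcal/mol at M06-2X/6-311+G(d,p), 42.3 kcal/mol at M06-2X/def2-TZVP and 36.5 kcal/mol at PBE0-D3(BJ)/def2-TZVP.

Each level also assigns the step a reaction energy. For the two sides of the step, the calculation gives a reaction energy of 11.8 kcal/mol at B3LYP-D3(BJ)/def2-SVP in the gas phase, in electronic energy, between the reactant and the product, each at its lowest located minimum. Beside it stand a reaction energy of 10.9 kcal/mol at B3LYP-D3(BJ)/6-31G(d)//B3LYP-D3(BJ)/def2-SVP in the gas phase, in electronic energy, between the reactant and the product, each at its lowest located minimum and a reaction energy of 11.9 kcal/mol at M06-2X/6-311+G(d,p)//B3LYP-D3(BJ)/def2-SVP in the gas phase, in electronic energy, between the reactant and the product, each at its lowest located minimum. The two remaining levels give a reaction energy of 13.8 kcal/mol at M06-2X/def2-TZVP//B3LYP-D3(BJ)/def2-SVP in the gas phase, in electronic energy, between the reactant and the product, each at its lowest located minimum and a reaction energy of 10.9 kcal/mol at PBE0-D3(BJ)/def2-TZVP//B3LYP-D3(BJ)/def2-SVP in the gas phase, in electronic energy, between the reactant and the product, each at its lowest located minimum.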